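A: Take the reaction `C[C@H:6]1[CH:4]=[C:2](C2CC2)[CH2:1][C:5]1=[O:7]>>C/[CH:6]=[CH:4]\[C:2](C1CC1)=[CH2:1].[C-:5]#[O+:7]`: C6-C5 and C1-C5 have to break, and no bond has to form between atoms that start apart.

B: Where do those two bonds sit in the reactant, `C[C@H:6]1[CH:4]=[C:2](C2CC2)[CH2:1][C:5]1=[O:7]`?

A: Both end at C5, the carbonyl carbon of a ring of five atoms: C5, C6, C4, C2 and C1.

B: What does each ring atom carry?

A: C6 bears a methyl group and one hydrogen, and it is a stereocentre. C4 bears one hydrogen and is double-bonded to C2. C2 bears the cyclopropyl group. C1 is a methylene between C2 and C5.

B: And C5 leaves with O7, taking nothing else along?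

A: Yes, C5 and O7 depart as `[C-:5]#[O+:7]`. In that fragment C5-O7 rises to a triple bond, with a formal negative charge on C5 and a formal positive charge on O7.

B: What about the four carbons left behind?

A: They form the chain C6, C4, C2, C1. C6-C4 rises to a double bond, C2-C1 rises to a double bond, and C4-C2 drops to a single bond. The product is the diene `C=C(/C=C\C)C1CC1`.

B: Does any hydrogen shift?

A: None does: C6 and C4 each keep one hydrogen, and C1 keeps two as the methylene end of the diene.

B: Does the cyclopropyl ring take part?

A: Its bonds stand on neither list of changes, and it is drawn intact on C2 in the diene.

B: What becomes of the stereocentre at C6?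

A: It is gone: in the diene C6 bears one hydrogen and the methyl group and is doubly bonded to C4. The C6-C4 double bond is drawn cis, with the methyl group and C2 on the same side.

B: So the ring opens and one small molecule leaves, with two ring bonds broken at one carbon. How high is the pass?

A: No structure was relaxed in a solvent: each number there rests on single points at the gas-phase geometries and is set against the gas phase; energies are electronic, at B3LYP-D3(BJ)/def2-SVP, the barrier counted from the minimum at the reactant end of the path; 0.5 kcal/mol or less counts as about the same.

A: The calculation gives this step a barrier of 57.1 kcal/mol in the gas phase.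

B: In the conductor-like model acetonitrile raises the barrier by 1.9 kcal/mol and toluene raises it by 1.1 kcal/mol.

A: In SMD acetonitrile raises the barrier by 3.2 kcal/mol and toluene raises it by 2.5 kcal/mol.

B: For toluene SMD leaves the barrier 1.4 kcal/mol above the conductor-like model's, the larger of the two gaps between the models.

A: The charges are IAO charges.

A: The labelled atoms are the ring carbons C1, C2, C4, C5 and C6 and the carbonyl oxygen O7; at them C6-C5 and C1-C5 break, C4-C2 drops to a single bond, C6-C4 and C2-C1 rise to double bonds, and C5-O7 rises to a triple bond.

B: Signs aside, the labelled atoms bear 0.40 e less charge at the transition state than at the reactant end of the path.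

A: In every 100 steps computed alike whose labelled atoms bear over 0.10 e less charge, signs aside, at the transition state, acetonitrile in the conductor-like model lowers the barrier in 31, raises it in 32 and leaves it about the same in 37: this step belongs to the 32 with the higher barrier; in SMD acetonitrile raises this step's barrier.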